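`C/[N:4]=[C:3](\N)[CH2:6][N:7]=O`

What does it take to make N7-N4 and to break C6-N7 in `C/[N:4]=[C:3](\N)[CH2:6][N:7]=O>>C[N:4]([N:7]=O)[C:3](N)=[CH2:6]`? The bonds that change in this step: a nitrogen-nitrogen bond forms, a carbon-nitrogen bond breaks, a carbon-carbon single bond becomes a double bond and a carbon-nitrogen double bond becomes a single bond; the members of its class, steps that start from one molecule, drawn from a public data set and recomputed here, share this pattern. In the steps of one class the same bonds change and the same ones share an atom; the members have at most 9 non-hydrogen atoms.

What is the reactant? It is an open chain built around C3, and it holds no ring as drawn. C3 bears an amino group, a double bond to N4 and a single bond to the methylene carbon C6. N4 carries a methyl group. C6 carries two hydrogens and a nitroso group, whose nitrogen is N7, doubly bonded to its oxygen.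

Where does the nitroso group go? C6 and N4 are both joined to C3, and the group passes from C6 to N4 within one molecule: C6-N7 breaks and N7-N4 forms. C6-C3 rises to a double bond, and C3-N4 drops to a single bond.

What do the reacting atoms form at the saddle point? N7, N4, C3 and C6 form a ring of four atoms there.

What is new in the product, an isomer of the reactant? N4 now bears the methyl group, C3 and the nitroso group, and C6 is a terminal methylene carbon doubly bonded to C3.

On geometries from B3LYP-D3(BJ)/def2-SVP throughout: electronic energies in the gas phase, with barriers from the minimum at the reactant end of the path.

Between B3LYP-D3(BJ)/def2-SVP and ωB97M-V/def2-TZVP this step's barrier moves by +10.8 kcal/mol: from 27.4 kcal/mol to 38.2 kcal/mol. Of its class 67 steps are computed alike: for them that move has a median of +2.0 kcal/mol, and eight of ten lie between -0.9 kcal/mol and +4.8 kcal/mol: this step lies over the upper end of that span. The class's median move, +2.0 kcal/mol, is smaller than the allowance, so it is the allowance that counts; take the barrier at B3LYP-D3(BJ)/def2-SVP of a next step computed alike and add the median of its class; the barrier at ωB97M-V/def2-TZVP should lie within 2.9 kcal/mol of that: of the steps counted, eight of ten or more bear that out. For this step the sum of 27.4 kcal/mol and the median is 29.4 kcal/mol; the barrier at ωB97M-V/def2-TZVP is 38.2 kcal/mol, 8.8 kcal/mol away, outside the allowance; without the median the distance is 10.8 kcal/mol. This step belongs to the 67 steps counted.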